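I take the drawing as it stands: `c1ccc([C:4]#[N+:5][S-:6])cc1.C=CC[CH:1]=[CH2:7]>>C=CC[C@@H:1]1[S:6][N:5]=[C:4](c2ccccc2)[CH2:7]1`. A phenyl ring sits on C4. C4 is bonded to N5, and N5 is bonded to S6. N5 carries the formal positive charge and S6 the formal negative charge. C1 carries an allyl group. C7 is a plain methylene end.

As drawn, from left to right, this step is a 1,3-dipolar cycloaddition of a nitrile sulfide to an alkene. Partner A is `[S-:6][N+:5]#[C:4]c1ccccc1`, which bears C4, N5 and S6, and partner B is `C=CC[CH:1]=[CH2:7]`, which bears C1 and C7.

I commit to the bonds now. C4-C7 forms. S6-C1 forms. C7-C1 drops to a single bond, and C4-N5 drops from a triple to a double bond. The product carries a five-membered ring.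

What should happen on the way there? The forecaster reasoned that partner A would be a fragile dipole of high energy. Addition to a simple double bond should be easy. The phenyl group on C4 should stabilize the dipole and should raise the barrier slightly. The alkyl substituent on C1 should raise the filled orbital of partner B and should help the main orbital interaction. The forecaster inferred a barrier from these points. The forecaster pictured sulfur as large and soft, so its forming bond would be long. The contact between C4 and C7 should be tighter at the methylene end. The forecaster concluded that C4-C7 would be further along than S6-C1.

I go to the saddle point. The optimised structure has 2.26 Å for C4-C7 and 2.80 Å for S6-C1 at the transition state. The forecast of 2.20 Å for C4-C7 came out 0.06 Å too short, which counts as a hit. At the sulfur end, the forecast of 2.60 Å for S6-C1 came out 0.20 Å too short. For scale, the ring closes with C4-C7 measuring 1.52 Å at the product end of the path and S6-C1 measuring 1.86 Å.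

I need a measure of progress next. Bond orders are Wiberg bond orders in the IAO basis and charges are IAO charges, at B3LYP-D3(BJ)/def2-SVP. How far has each new bond come? C4-C7 has made 28% of its change in bond order at the transition state. S6-C1 has made 24% of its change in bond order. The blind forecast that C4-C7 would be further along than S6-C1 at the transition state stays open: the calculation does not settle it. The bonds already present in the partners stand at a C4-N5 bond order of 2.12 at the transition state and a C7-C1 bond order of 1.67. I can place the saddle point now: the transition state is early. Along the path the bonds change in one stage.

How high is the climb? Unless something else is named, barriers are counted from the separated molecules and given in electronic energy, in the gas phase, at B3LYP-D3(BJ)/def2-TZVP//B3LYP-D3(BJ)/def2-SVP. The calculation gives a barrier that comes to 7.3 kcal/mol above the separated molecules, in electronic energy at B3LYP-D3(BJ)/def2-TZVP//B3LYP-D3(BJ)/def2-SVP in the gas phase. The blind forecast of 9.5 kcal/mol for the barrier in electronic energy above the separated molecules at B3LYP-D3(BJ)/def2-TZVP//B3LYP-D3(BJ)/def2-SVP in the gas phase came out 2.2 kcal/mol too high.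

What does it cost to bend each partner into shape? The electronic distortion energy of partner B at B3LYP-D3(BJ)/def2-SVP in the gas phase, 5.3 kcal/mol, is smaller than that of partner A, 13.8 kcal/mol. The 13.8 kcal/mol of electronic energy to distort partner A, the 5.3 kcal/mol of electronic energy to distort partner B and the electronic interaction energy of -14.4 kcal/mol between them add up to the barrier of 4.7 kcal/mol in electronic energy above the separated molecules at B3LYP-D3(BJ)/def2-SVP in the gas phase.

Where does the step end? It ends with a reaction energy that comes to -42.9 kcal/mol between the separate, relaxed molecules of the two sides, in electronic energy at B3LYP-D3(BJ)/def2-TZVP//B3LYP-D3(BJ)/def2-SVP in the gas phase. On the same geometries the more reliable ωB97M-V/def2-TZVP gives this step a barrier of 9.4 kcal/mol and a reaction energy of -54.1 kcal/mol.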